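The question is how high the barrier of the step `[nH]1c(nc2ccccc12)C(/[CH:8]=[CH:7]/c1cccc(NC(c2cccc(C)c2)=O)c1)=O.C1[CH:9]=[CH:5][CH:4]=[CH:2]1>>c1cc2nc(C(=O)[C@@H:8]3[C@@H:9]4C[C@H:2]([C@H:7]3c3cccc(NC(=O)c5cc(C)ccc5)c3)[CH:4]=[CH:5]4)[nH]c2cc1` lies and how long the two forming bonds are at its transition state. As drawn, the substrate has a double bond C7-C8, with a substituted phenyl ring on C7 and the ketone carbonyl on C8. The cyclopentadiene has the double bonds C2-C4 and C5-C9. In the product, C7-C2 and C8-C9 are new bonds. C7-C8, C2-C4 and C5-C9 each drop to a single bond, and C4-C5 turns into a double bond. This is a Diels-Alder reaction.

The forecaster was shown the structures, the changing bonds, the method and what was asked, and no number. The forecaster reasoned that the ketone should activate the C7-C8 double bond and that the benzimidazole ring on the carbonyl carbon should strengthen this demand. It reasoned that the lowest empty orbital should have its largest coefficient on C7. The forecaster expected C2 to attack there first and so expected C7-C2 to be clearly shorter than C8-C9 at the transition state. The forecaster argued that the aryl group on C7 would oppose this because its conjugation with the double bond would have to be partly given up. The forecaster thought that this group would also stabilise some radical or cationic character at C7. It concluded that the asynchronicity should be moderate. For the barrier the forecaster judged cyclopentadiene to be a highly reactive and pre-organised diene. The forecaster reasoned that the aryl group on C7 should raise the barrier because the conjugation would be lost in a disubstituted dienophile. It argued that dispersion contact between the diene and the carbonyl group and ring systems should stabilise the transition state against the separated molecules. The forecaster judged that a balance of these effects should give the figure for the barrier.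

Now the calculation. Barriers count from the isolated molecules, as gas-phase electronic energy. The source of the energies and geometries is the neural network potential OrbMol v2. The potential stands in for ωB97M-V/def2-TZVPD. A small network trained on similar steps at the potential's target DFT level corrected both geometries and energies.

This step has an 11.3 kcal/mol barrier. The blind forecast of 11.0 kcal/mol for the barrier lies 0.3 kcal/mol under the calculated value. Across the whole step stands an energy change of -26.5 kcal/mol, between the separate, relaxed molecules of the two sides. The barrier rests on one initial conformer.

Next, the bonds themselves. The charges and the Wiberg bond orders stem from GFN2-xTB. The drawn double bonds appear as C7-C8 with a bond order of 1.40 at the saddle, C2-C4 with a bond order of 1.42 and C5-C9 with a bond order of 1.49. Next stands C4-C5 with a bond order of 1.40. The forming bonds show C7-C2 with a bond order of 0.36 and C8-C9 with a bond order of 0.25.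

The formed bonds measure a C7-C2 distance of 1.57 Å at the product end and a C8-C9 distance of 1.58 Å at the path's end. Next comes a C7-C2 distance of 2.11 Å at the transition state. The forecast of 2.13 Å for C7-C2 is 0.02 Å longer than the calculated value. The partner bond has a C8-C9 separation of 2.31 Å in the transition state. The guess of 2.48 Å for C8-C9 is 0.17 Å longer than the calculated value. The carbonyl group on the alkene lies away from the diene (exo), and the other approach is not told here.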